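How much of the work of forming and breaking bonds is done by the time this step reaches its transition state? The reaction as drawn is `C[C:8](C)=[O+:6][O-:7].CC1([SH:9])CC1>>CC1([S:9][C:8](C)(C)[O:6][OH:7])CC1`. The step drawn here, read from left to right, is an addition of the S-H bond of a single thiol molecule across a carbonyl oxide, computed in the gas phase. Partner A is `C[C:8](C)=[O+:6][O-:7]`, which bears O6, O7 and C8, and partner B is `CC1([SH:9])CC1`, which bears H9 and S9.

Reading the two sides settles what has to change. C8-S9 forms, O7-H9 forms, and S9-H9 breaks, which moves H9 from sulfur to the terminal oxygen O7. C8-O6 drops to a single bond. C8 carries two methyl groups, and S9 stands on a ring carbon that also bears a methyl group. In partner B that ring has three members.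

Which partner gives electrons to the other? The frontier orbitals are the place to look, and the gap from the HOMO of partner A to the LUMO of partner B at B3LYP-D3(BJ)/def2-SVP, 6.8 eV, is larger than the gap from the HOMO of partner B to the LUMO of partner A at B3LYP-D3(BJ)/def2-SVP, 4.7 eV.

What does the transition state look like? Three distances describe it, and the optimised structure has 2.71 Å for C8-S9 and 1.47 Å for O7-H9 and 1.49 Å for S9-H9 at the transition state. The two ends of the path give the scale for these distances. Partner B starts with S9-H9 measuring 1.37 Å at the reactant end of the path, and the new molecule has C8-S9 measuring 1.88 Å at the product end of the path and O7-H9 measuring 0.98 Å.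

How far has each bond come? Here charges are IAO charges and bond orders are Wiberg bond orders in the IAO basis, at B3LYP-D3(BJ)/def2-SVP. C8-S9 has covered 24% of the way to its product bond order at the transition state; O7-H9 has covered 27% of the way to its product bond order; S9-H9 has covered 25% of the way to its product bond order. Across the three, on average the three forming and breaking bonds stand at 25% of their change in bond order, and the transition state is early.

Do the two bonds to the moving hydrogen keep pace with each other? At the transition state, O7-H9 and S9-H9 are about equally far along, and along the path O7-H9 and S9-H9 change together. Does the path stop anywhere on the way? The path has a single stage.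

Which atoms carry the motion across the saddle point? The structure has a single imaginary frequency of 440i cm-1, and of the stretching of the three forming and breaking bonds in the imaginary mode, O7-H9 makes up 69%.

What does reaching this geometry cost? Unless the sentence names something else, read every energy as electronic energy at ωB97M-V/def2-TZVP on geometries from B3LYP-D3(BJ)/def2-SVP in the gas phase and every barrier as measured from the separated molecules. Bending each partner into its shape has a price of its own: the electronic distortion energy of partner A at B3LYP-D3(BJ)/def2-SVP in the gas phase, 9.6 kcal/mol, is larger than that of partner B, 5.9 kcal/mol. Opposite this cost stands an electronic interaction energy of -23.0 kcal/mol between the two distorted partners at the transition state at B3LYP-D3(BJ)/def2-SVP in the gas phase.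

How high is the barrier, then? The calculation gives a -1.5 kcal/mol barrier above the separated molecules, in electronic energy at ωB97M-V/def2-TZVP//B3LYP-D3(BJ)/def2-SVP in the gas phase. Beside it stands a 6.4 kcal/mol barrier above the complex of the two partners, in electronic energy at ωB97M-V/def2-TZVP//B3LYP-D3(BJ)/def2-SVP in the gas phase. Counted from the separated molecules this barrier is negative: the two first bind to a complex 7.9 kcal/mol below them, and the saddle point still lies below where they started.

Where does the step end? The product `CC1(SC(C)(C)OO)CC1` comes with a -43.0 kcal/mol reaction energy between the separate, relaxed molecules of the two sides, in electronic energy at ωB97M-V/def2-TZVP//B3LYP-D3(BJ)/def2-SVP in the gas phase.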